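For the reaction `C/[N:9]=[N+:6](\C)[N-:3]C(=O)C(F)(F)F.O=[N+]([O-])[CH:5]=[CH2:7]>>C[N:9]1[N:6](C)[N:3](C(=O)C(F)(F)F)[CH2:7][C@H:5]1[N+](=O)[O-]`, how far along its path does the saddle point lie, how does that go with the reaction energy, and where does this step stand among the steps of its class?

The bonds to be made are N9-C5 and N3-C7: N9-C5 forms between the end nitrogen N9 and the carbon C5, and N3-C7 forms between the other end nitrogen N3 and the carbon C7. N9-N6 drops to a single bond. C5-C7 drops to a single bond. No bond breaks in this step as drawn.

As drawn, from left to right, this step is a 1,3-dipolar cycloaddition of an azimine to an alkene.

The azimine `C/[N:9]=[N+:6](\C)[N-:3]C(=O)C(F)(F)F` is an open chain of three nitrogens, N9, N6 and N3. N9 carries a methyl group and is joined to N6 by the double bond. N6, the middle atom of the chain, carries another methyl group and the formal positive charge. N3 carries the formal negative charge and a trifluoroacetyl group: the carbonyl carbon stands directly on N3, and a trifluoromethyl group stands on that carbon. The alkene `[CH2:7]=[CH:5][N+](=O)[O-]` has two carbons, C5 and C7, joined by the double bond. C5 carries the nitro group, bonded through its nitrogen, and one hydrogen. C7 is a methylene end with two hydrogens. The methyl-bearing end N9 joins the nitro-bearing carbon C5, and the acylated end N3 joins the methylene end C7.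

The product `C[N:9]1[C@H:5]([N+](=O)[O-])[CH2:7][N:3](C(=O)C(F)(F)F)[N:6]1C` is a saturated five-membered ring of three nitrogens in a row and two carbons. Going round it, N3 is bonded to N6, N6 to N9, N9 to C5, C5 to C7, and C7 back to N3. Each ring atom keeps the group it brought: the trifluoroacetyl group on N3, the methyl groups on N6 and N9, the nitro group on C5. The formal charges of the nitrogen chain are gone in the product, and the nitro group keeps its own pair. C5 is a stereocentre, drawn with one configuration. The saddle point of this step has the endo shape.

Counted from the complex of the two partners, the energies are electronic, at B3LYP-D3(BJ)/def2-SVP in the gas phase; how far a bond has come is measured by the share made of its change in Wiberg bond order from end to end of the path. 8.2 kcal/mol up to the saddle point, -27.5 kcal/mol from end to end of the path. The saddle point in numbers: N9-C5 2.48 Å (bond order 0.19) and N3-C7 1.87 Å (bond order 0.52). 34%: so far, on the mean, the two forming bonds have come at the saddle point; over 45 steps of the class, computed alike, the median is 39%, and the middle eight tenths run from 35% to 41%: this step lies at the lower edge of that span, within a point of its end. These steps split at their median reaction energy, -26.9 kcal/mol: the more downhill half has its saddle points at a median of 38%, the other half at 40%: in this class the bonds have come less far at the saddle points of the more downhill steps; this step is of the more downhill half. Taken class by class, 87 classes computed alike: the classes' saddle points lie at a median of 27% in the third with the most downhill median reaction energies (-107.9 kcal/mol to -31.5 kcal/mol), 39% in the middle third, 51% in the third at the uphill end (-9.5 kcal/mol to +39.7 kcal/mol); this step's class, at -26.9 kcal/mol, belongs to the middle third; for related steps textbooks know this direction, the more downhill the earlier the saddle point, as the Hammond postulate. In this step's class the bonds have come within 4 points of the class's median in eight of ten or more of the steps: so much to allow for on a next step of the class; less far the more downhill that next step is.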